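We begin with what the forecaster could see: the structures, the bonds that change, the level, the medium and what was asked. What it could not see was any number of the calculation. Let us put the step on the board: `C1CC[S:8]CC1.C1CC1[CH2:5][Br:7]>>C1CC[S+:8]([CH2:5]C2CC2)CC1.[Br-:7]`. As drawn, from left to right, this step is a bimolecular alkylation of a sulfide by an alkyl halide to a sulfonium salt. Partner A is `C1CC[S:8]CC1`, which bears S8, and partner B is `[Br:7][CH2:5]C1CC1`, which bears C5 and Br7. Partner A is a six-membered ring holding S8, and partner B carries a three-membered ring on C5, with Br7 also bonded to C5. Two neutral molecules stand on the left, and a sulfonium cation and a bromide anion stand on the right. The new bond is S8-C5, and C5-Br7 is lost.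

The forecaster reasoned that the sulfur of the ring should attack C5 from the side opposite Br7. It reasoned that the ring should leave the lone pair on sulfur open, and that the small ring on C5 should leave the backside of that carbon open too. The forecaster argued that a sulfur nucleophile should be less reactive than an amine toward an alkyl bromide, and that an open primary carbon should offset part of this. It concluded that the barrier should be set by that balance. The forecaster expected bromide to be a good leaving group, and it expected C5-Br7 to be well extended at the transition state. It pictured S8-C5 as somewhat longer there than in the sulfonium product. The forecaster concluded that the transition state should be central.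

Now to the calculation, which locates a saddle point with a single imaginary frequency of 237i cm-1. The path has a single stage. Take the breaking bond. The reactant end has C5-Br7 measuring 2.01 Å at the reactant end of the path. The saddle point has C5-Br7 measuring 2.65 Å at the transition state. The forecast of 2.45 Å for C5-Br7 was 0.20 Å too short. Turning to the new bond, the same structure has S8-C5 measuring 2.67 Å. The forecast of 2.50 Å for S8-C5 was 0.17 Å too short. The sulfonium product carries S8-C5 measuring 1.84 Å at the product end of the path.

Energy comes next, and we fix the terms before any figure. Energies are given in electronic energy at ωB97M-V/def2-TZVP//B3LYP-D3(BJ)/ma-def2-SVP (with p functions on hydrogen) in a conductor-like polarizable continuum model of acetonitrile, unless something else is named, and a barrier is counted from the separated molecules; the geometries were optimised in that medium too. How is the cost shared between the partners at the saddle point? The electronic distortion energy of partner A at B3LYP-D3(BJ)/ma-def2-SVP (with p functions on hydrogen) in a conductor-like polarizable continuum model of acetonitrile, 0.0 kcal/mol, is smaller than that of partner B, 16.8 kcal/mol. The 0.0 kcal/mol of electronic energy to distort partner A, the 16.8 kcal/mol of electronic energy to distort partner B and the electronic interaction energy of -8.8 kcal/mol between them add up to the barrier of 8.0 kcal/mol in electronic energy above the separated molecules at B3LYP-D3(BJ)/ma-def2-SVP (with p functions on hydrogen) in a conductor-like polarizable continuum model of acetonitrile. We now ask how high the barrier stands. On the geometries optimised at B3LYP-D3(BJ)/ma-def2-SVP (with p functions on hydrogen), the saddle point's and those of the minima on both sides, the barrier in electronic energy above the separated molecules in a conductor-like polarizable continuum model of acetonitrile comes to 8.0 kcal/mol at B3LYP-D3(BJ)/ma-def2-SVP (with p functions on hydrogen), 8.8 kcal/mol at B3LYP-D3(BJ)/def2-TZVP, 15.6 kcal/mol at M06-2X/def2-TZVP, 15.6 kcal/mol at ωB97X-D/def2-TZVP and 15.4 kcal/mol at ωB97M-V/def2-TZVP. The blind forecast of 22.0 kcal/mol for the barrier in electronic energy above the separated molecules at ωB97M-V/def2-TZVP//B3LYP-D3(BJ)/ma-def2-SVP (with p functions on hydrogen) in a conductor-like polarizable continuum model of acetonitrile was 6.6 kcal/mol too high. For the step from end to end, the calculation gives a -8.2 kcal/mol reaction energy in electronic energy between the separate, relaxed molecules of the two sides at ωB97M-V/def2-TZVP//B3LYP-D3(BJ)/ma-def2-SVP (with p functions on hydrogen) in a conductor-like polarizable continuum model of acetonitrile.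

Back at the saddle point, how far has each bond come? The bond orders are of Wiberg's kind, in the IAO basis and the charges are IAO charges, at B3LYP-D3(BJ)/ma-def2-SVP (with p functions on hydrogen). In the optimised structure we read S8-C5 with a bond order of 0.28 at the transition state and C5-Br7 with a bond order of 0.37. S8-C5 stands at 29% of its change in bond order, and C5-Br7 stands at 61% of its change in bond order. At the transition state, C5-Br7 is further along than S8-C5. Between the partners, partner A has given up 0.23 e of charge at the transition state, and partner B has taken up 0.23 e of charge at the transition state. The two forming and breaking bonds have made 45% of their change in bond order on average at the transition state, with a synchronicity of 0.64 at the transition state. The blind forecast that the transition state would be central holds: the transition state is central.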